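`C[Si:4](C)(C)[N:9]1CCC[C:8]1=[O:6]>>C[Si:4](C)(C)[O:6][C:8]1=[N:9]CCC1`

`C[Si:4](C)(C)[N:9]1CC[C@H](C=O)[C:8]1=[O:6]>>C[Si:4](C)(C)[O:6][C:8]1=[N:9]CC[C@@H]1C=O`

As drawn, from left to right, either reaction is a 1,3-shift of a silyl group from nitrogen to oxygen.

Same in both: a trimethylsilyl group on the nitrogen of a five-membered lactam ring, and the same four atoms at the centre of the change, Si4, N9, C8 and O6. The ring holds N9, the carbonyl carbon C8 and three further carbons. O6 is the carbonyl oxygen on C8, and Si4 carries three methyl groups. Si4-O6 forms and Si4-N9 breaks. In the same step, N9-C8 rises to a double bond and C8-O6 drops to a single bond.

The hydrogen member starts from the unsubstituted lactam, with three methylene carbons in the ring. The formyl member has a formyl group in place of one hydrogen on the ring carbon bonded directly to C8. So the changed group sits next to C8, on a stereocentre, and no bond of that carbon or of the formyl group forms or breaks. Each product is a five-membered cyclic imidate: C8 carries the silyloxy oxygen O6, and N9 is an imine nitrogen with no silicon on it. In the formyl member's product, the formyl group stays on that same ring carbon.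

At 1.0 kcal/mol or less a gap counts as too close to call; all barriers here come from one level, B3LYP-D3(BJ)/def2-SVP, in the gas phase; one set of geometries, from B3LYP-D3(BJ)/def2-SVP, serves both kinds of energy, and the harmonic frequencies come from there too; both members' barriers are counted from the reactant at its lowest located minimum; the free energies are for 298.15 K, each molecule taken as an ideal gas at 1 atm.

For the hydrogen member the barrier in electronic energy is 27.6 kcal/mol, for the formyl member it is 29.2 kcal/mol, a gap of 1.6 kcal/mol with the hydrogen member as the lower.

The hydrogen member's barrier stands at 27.4 kcal/mol and the formyl member's at 28.7 kcal/mol in free energy; between the two lies a gap of 1.3 kcal/mol, the hydrogen member being the lower.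

With the change of the kind of energy the hydrogen member's barrier moves by -0.2 kcal/mol and the formyl member's by -0.5 kcal/mol; with its sign, as the formyl member's barrier less the hydrogen member's, the gap reads +1.6 kcal/mol and then +1.3 kcal/mol: a move of 0.3 kcal/mol.

Taking the counted pairs of the class together, 236 pairs of 163 reactions, a barrier's move has a median size of 0.6 kcal/mol, a gap's move one of 0.5 kcal/mol, and eight of ten gaps move by no more than 1.2 kcal/mol; 158 of the pairs have a gap that is called in electronic energy: in free energy the order is kept in 127 of these, turned round in 2 and too close to call in 29; this pair is one of those counted.

When a further pair of the class is taken up, the gap in electronic energy carries over to free energy as it is, within 1.2 kcal/mol in eight cases of ten; the barriers themselves move somewhat further: 0.6 kcal/mol in the median against 0.5 kcal/mol, less than twice as far; these numbers leave aside how near the harmonic treatment comes to the truth.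

This pair's gap moves by 0.3 kcal/mol, within the allowance of 1.2 kcal/mol; the order of the two holds, with the hydrogen member the lower in electronic energy as in free energy.

How often such an estimate holds was counted on some computed cases of the class; for further cases it may hold less often.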